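`COC(=O)O[C:4]1=[CH:7][C@H:3](c2ccccc2)[N:6]=[N:2][CH2:9]1>>COC(=O)O[C:4](/[CH:7]=[CH:3]/c1ccccc1)=[CH2:9].[N:6]#[N:2]`

`CCC(=O)[C:4]1=[CH:7][C@@H:3](c2ccccc2)[N:6]=[N:2][CH2:9]1>>CCC(=O)[C:4](/[CH:7]=[CH:3]/c1ccccc1)=[CH2:9].[N:6]#[N:2]`

The two reactions drawn here belong to one class: read from left to right, each is a retro-Diels-Alder loss of dinitrogen from a 3,6-dihydropyridazine to a diene.

Both the methoxycarbonyloxy member and the propanoyl member are built on one frame: a six-membered ring of four carbons and two nitrogens, running C4, C7, C3, N6, N2, C9 and back to C4. N2 and N6 are joined by a double bond, as are C4 and C7. C3 carries a phenyl group and one hydrogen, and C9 is a methylene carbon. Two bonds break in each reaction, C3-N6 and C9-N2, and no bond forms between atoms that were apart. The other changes lie in bonds already present: C3-C7 rises to a double bond, C4-C9 rises to a double bond, C7-C4 drops to a single bond, and the N2-N6 double bond becomes the triple bond of dinitrogen.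

The one group that is changed sits on C4. In the methoxycarbonyloxy member it is attached through an oxygen atom, and in the propanoyl member through a carbonyl carbon. C4 keeps all three of its neighbours, and it is bonded directly to C9, an atom that loses its bond to N2. The products are dinitrogen and an open-chain diene: C9 is its methylene end, C4 bears the changed group, and C3 bears the phenyl group, drawn trans across C3-C7.

Both members' barriers are counted from the reactant at its lowest located minimum; one set of geometries, from B3LYP-D3(BJ)/def2-SVP, serves both levels; which barrier is the lower is said only for gaps over 1.0 kcal/mol; the barriers are given in electronic energy, in the gas phase.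

At B3LYP/def2-SVP one finds a barrier of 7.1 kcal/mol for the methoxycarbonyloxy member and of 2.9 kcal/mol for the propanoyl member: the propanoyl member has the lower barrier, by 4.2 kcal/mol.

The methoxycarbonyloxy member's barrier stands at 8.6 kcal/mol and the propanoyl member's at 5.2 kcal/mol at B3LYP-D3(BJ)/def2-SVP; between the two lies a gap of 3.4 kcal/mol, the propanoyl member being the lower.

Set against B3LYP/def2-SVP, B3LYP-D3(BJ)/def2-SVP moves the methoxycarbonyloxy member's barrier by +1.5 kcal/mol and the propanoyl member's by +2.3 kcal/mol; the gap between the two, counted as the propanoyl member's barrier less the methoxycarbonyloxy member's, changes from -4.2 kcal/mol to -3.4 kcal/mol, by 0.8 kcal/mol.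

With 315 pairs of 253 reactions of this class counted, the sizes of the moves have these medians: 0.4 kcal/mol for a barrier, 0.3 kcal/mol for a gap; for eight of ten gaps the move is 0.8 kcal/mol or less; where the gap is called at B3LYP/def2-SVP, in 159 pairs, the order holds at B3LYP-D3(BJ)/def2-SVP in 128, turns in 1 and is too close to call in 30; this pair is among those counted.

If a further pair of this class is in question, take the gap at B3LYP/def2-SVP as the estimate of the gap at B3LYP-D3(BJ)/def2-SVP, usually to within 0.8 kcal/mol; the barriers themselves move somewhat further: 0.4 kcal/mol in the median against 0.3 kcal/mol, less than twice as far; these numbers are on the change of level alone, not on how true either level is.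

Worked on this pair: a move of 0.8 kcal/mol, within the allowance of 0.8 kcal/mol; and the order stands: the lower barrier is the propanoyl member's at B3LYP/def2-SVP and at B3LYP-D3(BJ)/def2-SVP.

How often such an estimate holds was counted on some computed cases of the class; for further cases it may hold less often.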